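I look at the drawing the way the forecaster did. The forecaster pictured a ring in which a hydrogen is handed over while one carbon swaps partners. Let me fix the atoms for myself. The reactants are `C[C:5](N)([OH:3])[CH2:4]O` and `[NH:9]=[CH2:1]`. The products are `C[C:5](N)=[O:3]` and `O[CH2:4][CH2:1][NH2:9]`. In the reactant O3 carries H3 and sits on C5, and C5 is bonded to C4. In the product the former H3 sits on N9, and C4 is bonded to C1. Two bonds form, C4-C1 and N9-H3. Two bonds break, C4-C5 and H3-O3. The reacting atoms form a ring of six.

Now the forecaster's reasoning, step by step. The forecaster thought the imine nitrogen fairly basic, so it expected H3 to be mostly on N9 at the saddle point. That should leave the new bond to nitrogen close to its final length. For the new carbon-carbon bond the forecaster expected a length typical of six-membered transition states with uneven progress. On the barrier the forecaster reasoned that breaking a carbon-carbon single bond in a neutral molecule would be costly. It reasoned that attraction between the two reactants would give some of that cost back. On position the forecaster judged the proton to be advanced and the carbon-carbon formation to be in the middle. With heat release expected as well, it concluded that the transition state would be central.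

I stop guessing here and turn to the calculation.

Bond orders (Wiberg, IAO basis) and IAO charges are ours, at B3LYP-D3(BJ)/def2-SVP on the geometries of the RGD1 data set. The saddle point and the energies are that set's own: electronic energies at B3LYP-D3/TZVP in the gas phase, each side as the set optimised it, each molecule on its own. The set assigned the saddle point to this reaction with a trained classifier, and it reports no path followed from it at a DFT level.

I take the geometry next, bond by bond. The carbon-carbon contact comes out with a C4-C1 distance of 2.56 Å at the transition state. On that length: the forecast of 2.20 Å for C4-C1 was 0.36 Å too short. Now the hydrogen. The optimised saddle point has an N9-H3 distance of 1.07 Å. The forecast of 1.08 Å for N9-H3 was 0.01 Å too long, which counts as a hit. The two breaking bonds complete the ring, with a C4-C5 distance of 2.21 Å and an H3-O3 distance of 1.52 Å.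

How far has each bond come? For the forming pair: C4-C1 has made 25% of its change in bond order, and N9-H3 has made 74% of its change in bond order. For the breaking pair: C4-C5 has made 55% of its change in bond order, and H3-O3 has made 78% of its change in bond order. I want one figure for all four: the four forming and breaking bonds have made 58% of their change in bond order on average. The spread among them is captured by a synchronicity of 0.79 at the transition state. As for where the saddle point lies, the blind forecast that the transition state would be central holds: the transition state is central.

The energies remain. Between the two sides the calculation finds a reaction energy that comes to -27.3 kcal/mol. For the way back there is a 76.9 kcal/mol reverse barrier above the separate products. In the forward direction the saddle point stands at a barrier of 49.7 kcal/mol above the separate reactants. About that height, the blind forecast of 25.0 kcal/mol for the barrier was 24.7 kcal/mol too low. A second calculation, at the more reliable ωB97M-V/def2-TZVP//B3LYP-D3(BJ)/def2-SVP and with each molecule at its lowest located minimum, gives this step a forward barrier of 63.9 kcal/mol.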